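How far along its path does the saddle point of this step lie, and where does that place the step among others of its class? At the reactant end of the path, before any bond has started to change, there are two separate molecules, and the reaction as drawn is `c1ccc([C:6]#[N+:7][CH2-:8])cc1.COC(=O)[C:5]#[N:3]>>COC(=O)[C:5]1=[N:3][CH2:8][N:7]=[C:6]1c1ccccc1`. One molecule, `c1ccc([C:6]#[N+:7][CH2-:8])cc1`, is the nitrile ylide. Its chain of three heavy atoms runs C6, N7, C8. C6 is triple-bonded to N7 and carries a phenyl group; N7 bears a formal positive charge and no substituent; C8 is a methylene end with a formal negative charge, two hydrogens and a single bond to N7. The other molecule, `COC(=O)[C:5]#[N:3]`, is the nitrile. Its C5 is triple-bonded to N3, N3 is a terminal nitrogen with no substituent, and C5 carries an ester group, a methyl ester whose carbonyl carbon is attached directly to C5. As drawn, from left to right, this step is a 1,3-dipolar cycloaddition of a nitrile ylide to a nitrile.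

Two bonds must form. C6-C5 is a new bond between the phenyl-bearing carbon of the ylide and the ester-bearing carbon of the nitrile. C8-N3 is a new bond between the methylene end and the nitrile nitrogen. C5-N3, drawn as a triple bond in the nitrile, drops to a double bond in the product. The carbon-nitrogen triple bond of the ylide likewise appears as a double bond in the product, and C8 stays attached to N7 by a single line. No bond breaks as drawn. The product is `COC(=O)[C:5]1=[N:3][CH2:8][N:7]=[C:6]1c1ccccc1`. It contains a five-membered ring. Going round, the ring atoms are C5, N3, C8, N7 and C6, with C6 joined back to C5. C5 keeps the ester group and C6 keeps the phenyl group, so these two substituents stand on neighbouring ring atoms. C8 now lies between the two ring nitrogens, still with its two hydrogens. Both formal charges of the ylide are gone, and the product is neutral as drawn.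

Energies are electronic, at B3LYP-D3(BJ)/def2-SVP in the gas phase, counted from the complex of the two partners; how far a bond has come means the share made of its change in Wiberg bond order between the path's two ends. The step has a barrier of 6.1 kcal/mol and a reaction energy of -56.1 kcal/mol. At the saddle point C6-C5 measures 2.25 Å (bond order 0.25) and C8-N3 measures 2.37 Å (bond order 0.23). At the saddle point the two forming bonds have come 22% of their way on the mean; its class, 32 steps computed alike, has a median of 23%, with eight of ten from 18% to 24%: this step lies inside that span. These steps split at their median reaction energy, -57.0 kcal/mol: the more downhill half has its saddle points at a median of 22%, the other half at 24%: in this class the bonds have come less far at the saddle points of the more downhill steps; this step is of the less downhill half. Three classes computed alike, in the order of their median reaction energies, each with that median and with the median of how far the bonds have come at its saddle points: this step's own class, 32 steps: -57.0 kcal/mol, 23%; 337 steps of the kind a retro-Diels-Alder loss of dinitrogen from a 3,6-dihydropyridazine to a diene: -31.5 kcal/mol, 39%; 344 steps of the kind a [1,7]-sigmatropic hydrogen shift: -0.8 kcal/mol, 50%. A next step of this step's class has 5 points to allow for around the class's median: eight of ten or more of its steps keep within that; less far the more downhill that next step is.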